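`F[Si:6](F)(F)[CH2:3]/[CH:4]=[CH:8]/c1cccnc1>>F[Si:6](F)(F)[C@@H:8](c1cccnc1)[CH:4]=[CH2:3]`

`F[Si:6](F)(F)[CH2:3]/[CH:4]=[CH:8]/Cl>>F[Si:6](F)(F)[C@H:8](Cl)[CH:4]=[CH2:3]`

The two reactions drawn here belong to one class: read from left to right, each is a 1,3-silyl shift of an allylsilane.

The single change between the two structures is the group on C8: a 3-pyridyl ring in the 3-pyridyl member, a chlorine atom in the chloro member. The rest of the two reactants is identical. Each reactant is an allylsilane: silicon Si6 carries three fluorines and is bonded to the methylene carbon C3, C3 is bonded to C4, and C4 is double-bonded to C8. C8 bears one hydrogen besides the changed group, and C3 and that group are drawn trans across the double bond.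

Both reactions make the same bond changes. Si6-C8 forms and Si6-C3 breaks, so the silicon ends up on the opposite end of the three-carbon unit. C3-C4 rises to a double bond, and C4-C8 drops to a single bond.

The changed group therefore sits directly on an atom that gains a bond, and it stays attached to C8 from reactant to product. Each product is again an allylsilane: C8 now holds Si6, one hydrogen, the changed group and C4, and C3 is a terminal methylene double-bonded to C4. C8 is a stereocentre in both products, each drawn as a single enantiomer.

One set of geometries, from B3LYP-D3(BJ)/def2-SVP, serves both kinds of energy, and the harmonic frequencies come from there too; for either member a barrier is the height above the reactant at its lowest located minimum; the numbers compared are barriers at B3LYP-D3(BJ)/def2-SVP in the gas phase; two barriers that lie 1.0 kcal/mol or less apart count as too close to call; for the free energies every molecule counts as an ideal gas at 1 atm and 298.15 K.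

In electronic energy, the 3-pyridyl member has a barrier of 47.6 kcal/mol and the chloro member one of 50.8 kcal/mol: the two lie 3.2 kcal/mol apart, and the 3-pyridyl member has the lower barrier.

The 3-pyridyl member's barrier stands at 49.0 kcal/mol and the chloro member's at 51.7 kcal/mol in free energy; the 3-pyridyl member's is the lower by 2.7 kcal/mol.

From electronic energy to free energy the 3-pyridyl member's barrier moves by +1.4 kcal/mol and the chloro member's by +0.9 kcal/mol; with its sign, as the chloro member's barrier less the 3-pyridyl member's, the gap reads +3.2 kcal/mol and then +2.7 kcal/mol: a move of 0.5 kcal/mol.

Across 257 counted pairs of 198 reactions in this class, barriers move by 0.4 kcal/mol in the median, gaps by 0.3 kcal/mol, each taken without its sign; in eight of ten pairs the gap moves by 0.6 kcal/mol at most; of the 166 pairs whose gap is called in electronic energy, the order in free energy is the same in 153, the reverse in none and too close to call in 13; this pair is among those counted.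

As for a further pair of this class, the estimate of the gap in free energy is the gap in electronic energy, to within 0.6 kcal/mol in eight cases of ten; against a gap's 0.3 kcal/mol, a barrier's own median move is 0.4 kcal/mol: more, but not twice as much; how true the harmonic treatment is lies outside these numbers.

Worked on this pair: a move of 0.5 kcal/mol, within the allowance of 0.6 kcal/mol; and the order stands: the lower barrier is the 3-pyridyl member's in electronic energy and in free energy.

How often such an estimate holds was counted on some computed cases of the class; for further cases it may hold less often.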